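Read the groups at the reacting atoms off the drawing: `[CH2:3]=[N+:4]=[N-:8].O=C1C=CC(=O)N1C[CH:1]=[CH2:5]>>O=C1C=CC(=O)N1C[C@H:1]1[CH2:3][N:4]=[N:8][CH2:5]1`. As drawn, from left to right, this step is a 1,3-dipolar cycloaddition of a diazo compound to an alkene. The diazo compound is diazomethane, a chain of three atoms: C3, N4 and N8. C3 is a methylene end that carries two hydrogens and no other group. N4 in the middle bears the formal positive charge, and N8 at the other end bears the formal negative charge and has no hydrogen. The alkene partner carries its reacting double bond, C1-C5, at the end of an allyl group. C5 is a terminal methylene with two hydrogens. C1 has one hydrogen and a methylene link, and that link runs to the nitrogen of a five-membered imide ring. This nitrogen sits between two carbonyl groups, and the ring holds a carbon-carbon double bond of its own. That ring bond and both carbonyl groups are drawn intact on both sides of the arrow. Two bonds form. C3-C1 is a new bond from the diazo carbon to the substituted alkene carbon, and N8-C5 is a new bond from the end nitrogen to the terminal alkene carbon. C3-N4 drops to a single bond, and C1-C5 drops to a single bond. N4-N8 is drawn as a double bond on both sides of the arrow, and the formal charges on N4 and N8 are gone in the product. The product holds a new five-membered ring, closed through C3-C1 and N8-C5: C3 and C5 are now ring methylenes, each on one nitrogen, and C1 keeps its hydrogen and its link to the imide. Geometries from B3LYP-D3(BJ)/def2-SVP; on them electronic energies in the gas phase, barriers from the separated molecules. At B3LYP-D3(BJ)/def2-SVP this step's barrier is 10.4 kcal/mol, at ωB97M-V/def2-TZVP 15.0 kcal/mol: a move by +4.6 kcal/mol. Eight of ten of the 633 steps of its class computed alike show a move between +3.2 kcal/mol and +5.8 kcal/mol, with a median of +4.0 kcal/mol: this step lies inside that span. In eight of ten or more of these steps the class's median, added to the barrier at B3LYP-D3(BJ)/def2-SVP, gave the barrier at ωB97M-V/def2-TZVP to within 1.8 kcal/mol: on a next step of the class computed alike allow for that much. For this step too the sum came within the allowance: 14.4 kcal/mol, 0.6 kcal/mol from its barrier at ωB97M-V/def2-TZVP.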